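The bonds to be made and broken can be read from `C[C:7](=[CH2:2])[C:4](F)=[CH2:1].CCC[CH:6]=[O:9]>>CCC[C@@H:6]1[CH2:1][C:4](F)=[C:7](C)[CH2:2][O:9]1`: C1-C6 and C2-O9 form, and no pair of atoms loses its bond entirely. As drawn, from left to right, this step is a hetero-Diels-Alder reaction of a diene with a heterodienophile. C1 is the methylene end attached to C4, which carries the fluorine; C2 is the methylene end attached to C7, which carries the methyl group. C6 is the aldehyde carbon bearing the propyl chain, and O9 is its oxygen. C1-C4 drops to a single bond, and C7-C2 drops to a single bond. C4-C7 rises to a double bond. C6-O9 drops to a single bond. The drawn product closes a ring of six atoms through C6, C1, C4, C7, C2 and O9.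

At the saddle point the reacting atoms form a ring of six atoms, and the shape is endo, with propyl as the reference group. That saddle point and the minima on both sides were optimised at B3LYP-D3(BJ)/def2-SVP, and each other level is a single point on those geometries. What does a move to PBE0-D3(BJ)/def2-TZVP do to the barrier, what does a move to ωB97X-D/def2-SVP do, and how high is the barrier at each level? The level is B3LYP-D3(BJ)/def2-SVP in the gas phase, the energies are given in electronic energy and a barrier is counted from the separated molecules, unless something else is named. Starting with the level named first, in electronic energy in the gas phase, the change from B3LYP-D3(BJ)/def2-SVP to PBE0-D3(BJ)/def2-TZVP//B3LYP-D3(BJ)/def2-SVP moves the barrier, counted from the separated molecules, by 0.5 kcal/mol: the two values count as about the same. For the level named second, in electronic energy in the gas phase, the change from B3LYP-D3(BJ)/def2-SVP to ωB97X-D/def2-SVP//B3LYP-D3(BJ)/def2-SVP raises the barrier, counted from the separated molecules, by 3.0 kcal/mol. For the barriers themselves, level after level on the same structures (the saddle point and the minima on both sides, from B3LYP-D3(BJ)/def2-SVP), the barrier in electronic energy above the separated molecules in the gas phase reads 20.6 kcal/mol at B3LYP-D3(BJ)/def2-SVP, 21.1 kcal/mol at PBE0-D3(BJ)/def2-TZVP and 23.6 kcal/mol at ωB97X-D/def2-SVP.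

Now the reaction energies, with the ring product on one side and the diene and the aldehyde on the other. The step comes out with a -27.4 kcal/mol reaction energy at B3LYP-D3(BJ)/def2-SVP in the gas phase, in electronic energy, between the separate, relaxed molecules of the two sides. A single point gives a -31.0 kcal/mol reaction energy at PBE0-D3(BJ)/def2-TZVP//B3LYP-D3(BJ)/def2-SVP in the gas phase, in electronic energy, between the separate, relaxed molecules of the two sides. The remaining value is a -32.9 kcal/mol reaction energy at ωB97X-D/def2-SVP//B3LYP-D3(BJ)/def2-SVP in the gas phase, in electronic energy, between the separate, relaxed molecules of the two sides.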